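`COCc1ccc[c:3]([O:5][C:9](C)=[S:1])c1`

The bonds to be made and broken are C3-S1 and C3-O5, both labelled in the reaction as drawn, `COCc1ccc[c:3]([O:5][C:9](C)=[S:1])c1>>COCc1ccc[c:3]([S:1][C:9](C)=[O:5])c1`. As drawn, from left to right, this step is a 1,3 shift of an aryl group from oxygen to sulfur in O-aryl thiono compounds. On the left stands a thiono ester of acetic acid. Its central carbon, C9, carries a methyl group, a double bond to the sulfur S1 and a single bond to the oxygen O5, and O5 joins C9 to the ring carbon C3. On the right stands a thioester. There C9 carries a methyl group, a double bond to O5 and a single bond to S1, and S1 joins C9 to C3. C3-S1 is the new bond on the product side, and C3-O5 is lost. O5-C9 rises to a double bond. C9-S1 drops to a single bond. The ring is a benzene ring of six carbons, and four of them bear a hydrogen. C3 has two ring neighbours, each bearing a hydrogen. One of these neighbours separates C3 from the ring carbon that carries the methoxymethyl group, a methylene linked through an oxygen to a methyl group. Neither molecule carries a formal charge. Reaction energies are differences between the reactant and the product, each at its lowest located minimum; the two levels differ in how the energy is computed, not in the structures: the geometries are those of B3LYP-D3(BJ)/def2-SVP; electronic energies in the gas phase are used throughout. This step's reaction energy reads -11.7 kcal/mol at B3LYP-D3(BJ)/def2-SVP and -13.6 kcal/mol at B3LYP-D3(BJ)/def2-TZVP: the reaction energy shifts by -1.9 kcal/mol. Among the 253 steps counted for this class, the shift has its median at -2.4 kcal/mol; -2.9 kcal/mol to -2.2 kcal/mol holds eight of ten; among those counted, this step lies over that span. For a further step in this class, take 2.4 kcal/mol off its reaction energy at B3LYP-D3(BJ)/def2-SVP to estimate the one at B3LYP-D3(BJ)/def2-TZVP, give or take 0.5 kcal/mol, as far as that span reaches from the median; the margin is on the shift between the two levels alone, not on how accurate either level is. Applied to this step, the rule turns -11.7 kcal/mol into -14.1 kcal/mol (less 2.4 kcal/mol), against -13.6 kcal/mol at B3LYP-D3(BJ)/def2-TZVP, a gap of 0.5 kcal/mol, inside the margin; without the median shift the two values lie 1.9 kcal/mol apart; a step beyond the span's end nearer the median can still lie inside the margin, which is the span's longer side.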